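I start with what is drawn. One partner is `[N-:6]=[N+:2]=[O:3]`, a chain of three atoms: N6, then N2, then O3. N6 is a terminal nitrogen with a formal negative charge. N2 sits in the middle with a formal positive charge. O3 is a terminal oxygen. Neither end bears any group.

The other partner is `C=CC[CH:1]=[CH2:9]`, five carbons in a chain with a double bond at each end. Of these carbons, C1 and C9 are the ones that receive new bonds. C9 is a bare methylene end. C1 carries one hydrogen and the side chain. That side chain is a methylene group leading on to a vinyl group. The vinyl group is drawn unchanged on both sides of the reaction.

So the only group next to the reacting atoms sits on C1. That gives me a fork, because each end of the three-atom chain can go to either carbon. I count two pairings.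

One pairing goes by the name substituted carbon at oxygen: `[N-:6]=[N+:2]=[O:3].C=CC[CH:1]=[CH2:9]>>C=CC[C@@H:1]1[O:3][N:2]=[N:6][CH2:9]1`. Here O3-C1 forms and N6-C9 forms.

The other goes by the name substituted carbon at nitrogen: `[N-:6]=[N+:2]=[O:3].C=CC[CH:1]=[CH2:9]>>C=CC[C@@H:1]1[N:6]=[N:2][O:3][CH2:9]1`. Here O3-C9 forms and N6-C1 forms.

Each path makes one carbon-oxygen bond and one carbon-nitrogen bond. The paths differ in which carbon receives which bond. In both products C1-C9 drops to a single bond and O3-N2 drops to a single bond. Each product ring has five atoms: two carbons, two nitrogens and one oxygen. The side chain stays on C1 in both.

What would one expect from these structures alone? The forecaster reasoned that the alkyl group on C1 would polarise the occupied orbital of the double bond toward C9. It reasoned that the empty orbital of the three-atom chain would have its largest lobe on N6. The forecaster expected that the large lobes would pair N6 with C9 and leave O3 for C1. The forecaster expected that the substituted carbon at oxygen path would have the lower barrier.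

Here the level is ωB97M-V/def2-TZVP//B3LYP-D3(BJ)/def2-SVP in the gas phase, energies are told in electronic energy and a barrier is measured from the separated molecules, save where something else is named. The blind forecast that the substituted carbon at oxygen path would have the lower barrier does not hold: the barrier in electronic energy above the separated molecules at ωB97M-V/def2-TZVP//B3LYP-D3(BJ)/def2-SVP in the gas phase on the substituted carbon at nitrogen path, 28.8 kcal/mol, and that on the substituted carbon at oxygen path, 28.0 kcal/mol, are about the same.

I want to see the saddle points now. Before I follow each path, I fix what my charges mean: the charges are IAO charges and the bond orders are of Wiberg's kind, in the IAO basis, at B3LYP-D3(BJ)/def2-SVP.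

I take the substituted carbon at oxygen path to begin with. Its reacting atoms form a ring of five atoms. The optimised saddle point has lengths of 2.11 Å for O3-C1 and 2.01 Å for N6-C9 at the transition state of the substituted carbon at oxygen path. Where does it sit along the path? The transition state of the substituted carbon at oxygen path is early.

Now the substituted carbon at nitrogen path. Its reacting atoms also form a ring of five atoms, with the two carbons swapped: O3 meets C9 and N6 meets C1. This saddle point has lengths of 2.07 Å for O3-C9 and 2.01 Å for N6-C1 at the transition state of the substituted carbon at nitrogen path. And its place along the path? The transition state of the substituted carbon at nitrogen path is central.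

Both paths start from the same separated molecules, so I can set the two barriers side by side. How far apart do they stand? The barrier in electronic energy above the separated molecules at ωB97M-V/def2-TZVP//B3LYP-D3(BJ)/def2-SVP in the gas phase of the substituted carbon at oxygen path and that of the substituted carbon at nitrogen path lie 0.8 kcal/mol apart, which counts as about the same. The substituted carbon at oxygen path and the substituted carbon at nitrogen path lie too close to name a winner.

I turn to the charges, beginning with the ends of the three-atom chain. The two paths are about the same in the charge on O3 and the charge on N6, all at the transition state. Next come the two carbons, which meet different partners on the two paths. The substituted carbon at oxygen path has -0.05 e on C1 at the transition state of the substituted carbon at oxygen path and -0.27 e on C9. The substituted carbon at nitrogen path has -0.11 e on C1 at the transition state of the substituted carbon at nitrogen path and -0.22 e on C9.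

I go on to the two products. The reaction energy in electronic energy between the separate, relaxed molecules of the two sides at ωB97M-V/def2-TZVP//B3LYP-D3(BJ)/def2-SVP in the gas phase on the substituted carbon at oxygen path, -14.3 kcal/mol, is lower than that on the substituted carbon at nitrogen path, -13.0 kcal/mol.

One pair of barriers remains, and I set it down path by path. The calculation has a barrier on the substituted carbon at oxygen path of 22.6 kcal/mol in electronic energy above the separated molecules at B3LYP-D3(BJ)/def2-SVP in the gas phase. Beside it stands a barrier on the substituted carbon at nitrogen path of 23.6 kcal/mol in electronic energy above the separated molecules at B3LYP-D3(BJ)/def2-SVP in the gas phase.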